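`C=[C-:2]/[N+:3](C)=[CH:9]/[CH2:1][C:4](N)=O`

Start with the groups as drawn: C4 is the carbonyl carbon of a primary amide group, C2 carries a methylene end, and N3 carries a methyl group: `C=[C-:2]/[N+:3](C)=[CH:9]/[CH2:1][C:4](N)=O>>C=[C:2]([C:4](N)=O)[N:3](C)[CH:9]=[CH2:1]`. In this step a carbon-carbon bond forms, a carbon-carbon bond breaks, a carbon-carbon single bond becomes a double bond and a carbon-nitrogen double bond becomes a single bond; the steps of its class, steps that start from one molecule, taken from a public data set and computed anew, all share this pattern of bonds between the same elements. The class takes in which changing bonds share an atom and leaves out all else in a structure; in size the members go up to 9 non-hydrogen atoms. The reactant is one open-chain molecule with formal charges on neighbouring atoms: C2 holds the negative charge and N3 the positive one. Along the chain the reacting atoms read C2, N3, C9, C1, C4. C2 is double-bonded to its methylene end and singly bonded to N3. N3 is double-bonded to C9, a carbon with one hydrogen. C9 is singly bonded to C1, a methylene carbon, and C1 holds the amide group through C4. In this step the amide group changes carbon: C4-C2 is the new bond, and C4-C1 breaks in the same step. C9-C1 rises to a double bond, and N3-C9 drops to a single bond. The product `[CH2:1]=[CH:9][N:3](C)[C:2](=C)[C:4](N)=O` has lost both formal charges. C2 now bears the amide group along with its methylene end and N3, and C9 and C1 make up a new vinyl group on N3. The geometries come from B3LYP-D3(BJ)/def2-SVP; the barriers, electronic energies in the gas phase, count from the minimum at the reactant end of the path. Between B3LYP-D3(BJ)/def2-SVP and ωB97M-V/def2-TZVP this step's barrier moves by +3.0 kcal/mol: from 49.3 kcal/mol to 52.3 kcal/mol. In its class, 38 steps computed alike, the same change comes to +0.7 kcal/mol in the median and to between -3.6 kcal/mol and +3.0 kcal/mol in eight of ten: this step lies at the upper edge of that span. Here the allowance outweighs the class's median move, +0.7 kcal/mol; for a next step computed alike expect the barrier at ωB97M-V/def2-TZVP within 4.3 kcal/mol of its barrier at B3LYP-D3(BJ)/def2-SVP plus the class's median: eight of ten or more of the counted steps lay inside. With nothing added this step's barriers at B3LYP-D3(BJ)/def2-SVP and at ωB97M-V/def2-TZVP lie 3.0 kcal/mol apart; adding the median gives 50.0 kcal/mol and leaves 2.3 kcal/mol: within the allowance. The 38 steps counted include this step.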